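Which groups sit at the reacting atoms of `CC(C)(C)[C:1](/[CH:7]=[CH:2]\[CH:6]=[CH:3]\C)=[C:4]=O>>CC(C)(C)[C:1]1=[CH:7][CH:2]=[CH:6][C@H:3](C)[C:4]1=O`?

As drawn, from left to right, this step is a six-electron ring closure of a dienylketene to a cyclohexa-2,4-dienone.

C4 carries the oxygen of the ketene by a double bond, and its second double bond runs to C1, which bears the tert-butyl group. At the other end of the chain, C3 bears a methyl group and one hydrogen.

What lies between these ends in the reactant? It is an open chain: from C1 the carbons run through C7, C2 and C6 to C3, with double bonds at C7-C2 and C6-C3 and a single bond at C2-C6. C7, C2 and C6 each carry one hydrogen.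

What is the molecule on the other side? It is a ketone with a six-membered carbon ring. C4 is the carbonyl carbon of that ring, flanked by C1 and C3. C3 has four single bonds, to C4, C6, the methyl carbon and its hydrogen, and it is a stereocentre as drawn.

Which bonds differ between the two sides? C4-C3 forms, and it closes the ring. No pair of labelled atoms comes apart. C4-C1 drops to a single bond, C7-C2 drops to a single bond, and C6-C3 drops to a single bond. C1-C7 rises to a double bond, and C2-C6 rises to a double bond.

All energies are electronic energies in the gas phase; only the level of the energy changes: the geometries are those of B3LYP-D3(BJ)/def2-SVP; reaction energies are differences between the reactant and the product, each at its lowest located minimum.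

From M06-2X/def2-TZVP to ωB97M-V/def2-TZVP this step's reaction energy goes from -23.8 kcal/mol to -26.2 kcal/mol; the shift is -2.4 kcal/mol.

Over 127 counted steps of this class, the shift has its median at -2.3 kcal/mol; -3.1 kcal/mol to -1.8 kcal/mol holds eight of ten; this step is among those counted and lies inside that span.

For a further step in this class, the estimate of the reaction energy at ωB97M-V/def2-TZVP is the value at M06-2X/def2-TZVP less 2.3 kcal/mol; the margin is 0.8 kcal/mol (how far the span above reaches from its median); such a margin covers the move from one level to the other and says nothing of the error left at the second.

Worked on this step, -23.8 kcal/mol less 2.3 kcal/mol makes -26.1 kcal/mol, against -26.2 kcal/mol at ωB97M-V/def2-TZVP; 0.1 kcal/mol apart, inside the margin.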